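Take the bonds that have to be made and broken in `Fc1cc(F)c[n:2]c1.[CH2:6]1[O:5][O:3]1>>Fc1cc(F)c[n+:2]([O-:5])c1.[CH2:6]=[O:3]`. Which ones are they? N2-O5 forms, O5-O3 breaks and O5-C6 breaks, while O3-C6 rises to a double bond. Read the drawing and you see the three-membered ring of `[CH2:6]1[O:5][O:3]1` open: O5 ends up on the ring nitrogen N2, giving `[O-][n+]1cc(F)cc(F)c1`, and O3 stays on C6 in `C=O`. As drawn, from left to right, this step is an oxidation of a pyridine at nitrogen to its N-oxide by a dioxirane.

The saddle point and the minima on both sides were optimised at B3LYP-D3(BJ)/def2-SVP, and every other level you meet here is a single point on those geometries. So what is open? How high is the barrier at each level, what does the reaction energy come to, and how far does each number lie from the one at the geometry's own level?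

Now you need energies. What follows is electronic energy at B3LYP-D3(BJ)/def2-SVP in the gas phase, with each barrier counted from the separated molecules, wherever nothing else is named. The geometry's own level gives a 14.3 kcal/mol barrier in electronic energy above the separated molecules at B3LYP-D3(BJ)/def2-SVP in the gas phase. Leave out the dispersion term and keep the basis set, and the calculation has a 17.3 kcal/mol barrier in electronic energy above the separated molecules at B3LYP/def2-SVP//B3LYP-D3(BJ)/def2-SVP in the gas phase. Now change the basis set as well: that single point yields a 17.4 kcal/mol barrier in electronic energy above the separated molecules at B3LYP/6-31G(d)//B3LYP-D3(BJ)/def2-SVP in the gas phase. Keep that basis set and take another functional, and you find a 27.9 kcal/mol barrier in electronic energy above the separated molecules at M06-2X/6-31G(d)//B3LYP-D3(BJ)/def2-SVP in the gas phase. Back on the basis set you started from, with one further functional, the computed value is a 23.1 kcal/mol barrier in electronic energy above the separated molecules at ωB97X-D/def2-SVP//B3LYP-D3(BJ)/def2-SVP in the gas phase.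

Now the reaction energies, with the levels in the same order. You start from a reaction energy of -32.2 kcal/mol in electronic energy between the separate, relaxed molecules of the two sides at B3LYP-D3(BJ)/def2-SVP in the gas phase. Next comes a reaction energy of -31.5 kcal/mol in electronic energy between the separate, relaxed molecules of the two sides at B3LYP/def2-SVP//B3LYP-D3(BJ)/def2-SVP in the gas phase. The change of basis set brings a reaction energy of -27.1 kcal/mol in electronic energy between the separate, relaxed molecules of the two sides at B3LYP/6-31G(d)//B3LYP-D3(BJ)/def2-SVP in the gas phase. The other functional on that basis set gives a reaction energy of -22.2 kcal/mol in electronic energy between the separate, relaxed molecules of the two sides at M06-2X/6-31G(d)//B3LYP-D3(BJ)/def2-SVP in the gas phase. The remaining level has a reaction energy of -29.8 kcal/mol in electronic energy between the separate, relaxed molecules of the two sides at ωB97X-D/def2-SVP//B3LYP-D3(BJ)/def2-SVP in the gas phase.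

How far, then, does each barrier lie from the one at the geometry's own level? Begin with the dispersion term. At B3LYP-D3(BJ)/def2-SVP, in electronic energy, the D3(BJ) dispersion term lowers the barrier, counted from the separated molecules, by 3.0 kcal/mol. Next take the level with the other basis set: set against B3LYP-D3(BJ)/def2-SVP, B3LYP/6-31G(d)//B3LYP-D3(BJ)/def2-SVP raises the barrier, counted from the separated molecules, by 3.1 kcal/mol (this shift includes the effect of dropping the dispersion correction); both barriers are in electronic energy in the gas phase. What about the other functional on that basis set? Here, set against B3LYP-D3(BJ)/def2-SVP, M06-2X/6-31G(d)//B3LYP-D3(BJ)/def2-SVP raises the barrier, counted from the separated molecules, by 13.6 kcal/mol; both barriers are in electronic energy in the gas phase. And the remaining level? Here, set against B3LYP-D3(BJ)/def2-SVP, ωB97X-D/def2-SVP//B3LYP-D3(BJ)/def2-SVP raises the barrier, counted from the separated molecules, by 8.8 kcal/mol; both barriers are in electronic energy in the gas phase.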